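How high is the barrier of this step, and how far does the number differ from one level of theory to the next?

Start with the ring of atoms in which the bonds change, and read it off the reaction as drawn: `CC/[C:8](C)=[S+:3]/[O-:5].c1coc([C:6]#[CH:2])n1>>CC[C@:8]1(C)[S:3][O:5][C:6](c2ncco2)=[CH:2]1`. At the saddle point the reacting atoms form a ring of five atoms: C8, S3 and O5 of `CC/[C:8](C)=[S+:3]/[O-:5]`, with C6 and C2 of `[CH:2]#[C:6]c1ncco1`. As drawn, from left to right, this step is a 1,3-dipolar cycloaddition of a sulfine (a thiocarbonyl oxide) to an alkyne. Two bonds form, C8-C2 and O5-C6. C8-S3 drops to a single bond, and C2-C6 drops to a double bond. The ethyl and methyl groups stay on C8, and the five-membered ring with its oxygen and nitrogen stays on C6.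

The saddle point and the minima on both sides were optimised once, at B3LYP-D3(BJ)/def2-SVP. Every other level in this answer is a single point on those structures. Two questions are open. How high is the saddle point above the separated molecules at each level? And what energy lies between the two sides at each?

The level is B3LYP-D3(BJ)/def2-SVP in the gas phase and the energies are given in electronic energy, unless something else is named; a barrier is counted from the separated molecules. The climb to the saddle point comes out as a barrier in electronic energy above the separated molecules at B3LYP-D3(BJ)/def2-SVP in the gas phase that comes to 12.2 kcal/mol. The step as a whole carries a reaction energy in electronic energy between the separate, relaxed molecules of the two sides at B3LYP-D3(BJ)/def2-SVP in the gas phase that comes to -62.0 kcal/mol.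

The first single point keeps the basis set of the optimisation. Here the calculation has a barrier in electronic energy above the separated molecules at B3LYP/def2-SVP//B3LYP-D3(BJ)/def2-SVP in the gas phase that comes to 20.2 kcal/mol. For the two sides it has a reaction energy in electronic energy between the separate, relaxed molecules of the two sides at B3LYP/def2-SVP//B3LYP-D3(BJ)/def2-SVP in the gas phase that comes to -54.6 kcal/mol. Going from B3LYP-D3(BJ)/def2-SVP to B3LYP/def2-SVP//B3LYP-D3(BJ)/def2-SVP, in electronic energy in the gas phase, raises the barrier, counted from the separated molecules, by 8.0 kcal/mol.

Then the basis set changes. This single point yields a barrier in electronic energy above the separated molecules at B3LYP-D3(BJ)/def2-TZVP//B3LYP-D3(BJ)/def2-SVP in the gas phase that comes to 19.0 kcal/mol. The step now carries a reaction energy in electronic energy between the separate, relaxed molecules of the two sides at B3LYP-D3(BJ)/def2-TZVP//B3LYP-D3(BJ)/def2-SVP in the gas phase that comes to -43.6 kcal/mol. Going from B3LYP-D3(BJ)/def2-SVP to B3LYP-D3(BJ)/def2-TZVP//B3LYP-D3(BJ)/def2-SVP, in electronic energy in the gas phase, raises the barrier, counted from the separated molecules, by 6.9 kcal/mol.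

A second functional comes next, in two basis sets. The saddle point stands at a barrier in electronic energy above the separated molecules at M06-2X/6-311+G(d,p)//B3LYP-D3(BJ)/def2-SVP in the gas phase that comes to 18.4 kcal/mol. The two sides are separated by a reaction energy in electronic energy between the separate, relaxed molecules of the two sides at M06-2X/6-311+G(d,p)//B3LYP-D3(BJ)/def2-SVP in the gas phase that comes to -60.4 kcal/mol. Going from B3LYP-D3(BJ)/def2-SVP to M06-2X/6-311+G(d,p)//B3LYP-D3(BJ)/def2-SVP, in electronic energy in the gas phase, raises the barrier, counted from the separated molecules, by 6.2 kcal/mol.

The other basis set comes next. On the same structures the calculation has a barrier in electronic energy above the separated molecules at M06-2X/def2-TZVP//B3LYP-D3(BJ)/def2-SVP in the gas phase that comes to 23.1 kcal/mol. For the step it has a reaction energy in electronic energy between the separate, relaxed molecules of the two sides at M06-2X/def2-TZVP//B3LYP-D3(BJ)/def2-SVP in the gas phase that comes to -50.4 kcal/mol. Going from B3LYP-D3(BJ)/def2-SVP to M06-2X/def2-TZVP//B3LYP-D3(BJ)/def2-SVP, in electronic energy in the gas phase, raises the barrier, counted from the separated molecules, by 10.9 kcal/mol.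

Last comes a third functional. The saddle point now stands at a barrier in electronic energy above the separated molecules at ωB97X-D/6-311+G(d,p)//B3LYP-D3(BJ)/def2-SVP in the gas phase that comes to 20.4 kcal/mol. The step carries a reaction energy in electronic energy between the separate, relaxed molecules of the two sides at ωB97X-D/6-311+G(d,p)//B3LYP-D3(BJ)/def2-SVP in the gas phase that comes to -58.1 kcal/mol. Going from B3LYP-D3(BJ)/def2-SVP to ωB97X-D/6-311+G(d,p)//B3LYP-D3(BJ)/def2-SVP, in electronic energy in the gas phase, raises the barrier, counted from the separated molecules, by 8.2 kcal/mol.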